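Which bonds form and break in these two reactions, and what does the calculation make of them?

Let us take the first reaction, `C[C:7](N)(/[CH:6]=[CH:10]\[NH2:9])[CH3:14]>>[H]/[N:9]=[CH:10]/[CH:6]=[C:7](\C)N.[CH4:14]`, and read it atom by atom. The reactant is an open chain. C7 carries an amino group, an unlabelled methyl group and the methyl carbon C14, and its fourth bond runs to C6. A double bond joins C6 to C10, and C10 carries a second amino group, whose nitrogen is N9. One of the hydrogens on N9 will be called H9.

Now compare the two sides of the arrow and look for what has moved. Two bonds break. N9-H9 breaks. C7-C14 breaks. One new bond appears: C14-H9 forms. Hydrogen H9 has left the nitrogen and now sits on carbon, and C14 has left the chain and, with the former H9 on it, is methane.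

The chain has to make up for what it lost, and you can see how by following its bonds along. N9-C10 rises to a double bond. C6-C10 drops to a single bond. C7-C6 rises to a double bond. So the chain that remains has two double bonds, one between N9 and C10 and one between C7 and C6, and it is an imine at one end. Count the bonds at C7 to check the drawing: four at the start, and four again at the end, made up of the amino nitrogen, the unlabelled methyl carbon and the double bond to C6. Then walk round the reacting atoms, from C14 to H9, on to N9, C10, C6 and C7, and back to C14: at the saddle point they form a ring of six atoms.

The second reaction is `O[C@@H:5]1[O:13][CH:4]=[CH:3]1>>O[CH:5]=[O:13].[CH:4]#[CH:3]`. Here the reactant is a ring, and its four ring atoms are C5, O13, C4 and C3. C5 carries a hydroxyl group and a hydrogen, and it is bonded to O13 and to C3. O13 is bonded to C4, and a double bond joins C4 and C3.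

Again two bonds break, both of them in the ring. C5-C3 breaks. C4-O13 breaks. No new bond forms between atoms that were apart at the start. What changes beyond that lies in the bonds that remain: C5-O13 rises to a double bond, and C4-C3 rises to a triple bond. Count the bonds at C5: four at the start, and four at the end, made up of the hydroxyl oxygen, the hydrogen and the double bond to O13. At the end of the arrow stand formic acid, built from C5 and O13, and acetylene, built from C3 and C4. At the saddle point the reacting atoms C5, O13, C4 and C3 form a ring of four atoms.

Now put the two drawings next to each other. Each reaction breaks two bonds, and each reactant holds a carbon-carbon double bond and two heteroatoms, nitrogen in the first reaction and oxygen in the second. The first reactant is an open chain and the second a four-membered ring. In the first reaction the double bond moves along the chain, and in the second it becomes a triple bond. One hydrogen changes its partner in the first reaction, and every hydrogen of the second reaction stays on its atom.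

Side by side on the page, one or more of the bonds that form or break in the first reaction end at a hydrogen atom, in the second reaction none does; both start from one molecule and end as more than one; the two are paired because their electronic barriers lie within 5.0 kcal/mol, their heavy atoms within three, they share no molecule and are not of one class.

The level is ωB97M-V/def2-TZVP on geometries from B3LYP-D3(BJ)/def2-SVP in the gas phase throughout; each barrier is counted from the minimum at the reactant end of the path. Temperature 298.15 K; zero-point and thermal terms from a frequency calculation at B3LYP-D3(BJ)/def2-SVP.

From electronic energy to free energy, the first reaction's barrier in kcal/mol reads 56.2 (electronic energy), 51.7 (zero-point energy added), 51.6 (enthalpy), 51.9 (free energy, harmonic, 1 atm), 51.8 (free energy, low modes after Grimme, 1 M).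

For the second reaction, in kcal/mol: 55.4 in electronic energy, 52.7 with zero-point energy, 52.9 as an enthalpy, 52.4 as a free energy (harmonic, 1 atm), 52.4 as a free energy (low modes after Grimme, 1 M).

From 1 atm to 1 M neither free-energy barrier moves: in each reaction one species becomes one saddle point. What is left of the last step once the standard state is set aside, -0.1 in the first reaction and 0.0 kcal/mol in the second, is the low modes' treatment after Grimme.

In electronic energy and in free energy (low modes after Grimme, 1 M) alike the two barriers lie within 1.0 kcal/mol of each other. Zero-point energy changes the first reaction's barrier less the second's by -1.8, the step to enthalpy by -0.3, the step to free energy by +0.8 and the last step by -0.1 kcal/mol: -1.4 kcal/mol in all, from +0.8 kcal/mol in electronic energy to -0.6 kcal/mol in free energy (low modes after Grimme, 1 M); a plus raises the first reaction's barrier against the second's. The largest of the four parts is that of zero-point energy; among pairs of this kind (a hydrogen at the changing bonds in one reaction alone; both from one molecule to more than one) chosen as this one is, computed alike, in which one step leads at all, it is that step in 81 of every 100; what zero-point energy gives, the step to free energy takes back in part. Zero-point energy shifts the first reaction's barrier by -4.5 and the second reaction's by -2.7 kcal/mol; the lower of the two steps is the first reaction's.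

N9-H9 lies in the amino group on C10, at the one end of the chain, with C7 at the other.

Counted off the drawings, the first reaction has twelve bonds to hydrogen at its start and the second four. Above 2,500 cm-1 the first reaction has twelve modes in the reactant and eleven at the saddle point, the second four and four; in both the first count equals the number of bonds to hydrogen atoms; the first reaction has one such mode fewer at its saddle point and one bond to hydrogen that breaks, N9-H9; the second reaction has none fewer and none that breaks. The modes above 2,500 cm-1 move the first reaction's barrier by -5.0 and the second's by -0.2 kcal/mol: the first reaction's part is the lower; all other modes together move the first's by +0.5 and the second's by -2.5 kcal/mol.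

As in 82 of 100 pairs of this kind, the reaction with a hydrogen among the atoms whose bonds form or break has the lower zero-point step; this share is counted over all pairs of the kind, and asks only which zero-point step is the lower. The modes above 2,500 cm-1 are the stretches of the bonds to hydrogen; in the first reaction the hydrogen whose bond breaks has no such stretch at the saddle point, and that stretch's zero-point energy comes off the barrier; of the gap of 4.8 kcal/mol that the modes above 2,500 cm-1 put between the two zero-point steps, all other modes together close 3.0 kcal/mol again.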